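Look at the left side of this reaction, class, and read off the groups: `CC[C@@H:5]1[C:9](=O)[C:2](OC)=[C:8]1OC>>CC/[CH:5]=[C:8](\OC)[C:2](OC)=[C:9]=O`. The ring has four members. C5 carries an ethyl group and one hydrogen, and it is the one saturated ring carbon. C9, its neighbour, is the carbonyl carbon. C2 stands next to C9 and C8 next to C5; each of these two carries a methoxy group, and they share the ring double bond. What do you have, then? A cyclobutenone with a methoxy group on each alkene carbon and an ethyl group on the carbon beside the carbonyl.

Now turn to the right side. Which ring bond is missing there? C9-C5 breaks, and the ring opens to a chain. Nothing enters and nothing leaves: the same atoms stand on both sides, so one molecule simply becomes its isomer. Follow the electron pairs. The pair of C9-C5 and the pair of the ring double bond have to find new places. C9-C2 rises to a double bond, and C9 ends up with two double bonds, one to C2 and one to its oxygen: that is the ketene end of the chain. C8-C5 rises to a double bond, so C5 keeps its ethyl group and its hydrogen, becomes an alkene carbon and is a stereocentre no more. C2-C8 drops to a single bond, so the two carbons with the methoxy groups, joined by a double bond on the left, are joined by a single bond on the right. Each methoxy group stays on its own carbon, and the two carbons of the ethyl group carry no changed bond. How high is the pass that this one molecule has to cross?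

Energies are electronic, at B3LYP-D3(BJ)/def2-SVP; the barrier is counted from the minimum at the reactant end of the path; each number in a solvent rests on single points at the gas-phase geometries and is set against the gas phase; 0.5 kcal/mol or less counts as about the same. For this ring opening the calculation finds a barrier of 27.3 kcal/mol in the gas phase. The conductor-like model raises the barrier by 1.0 kcal/mol in acetonitrile and raises it by 0.6 kcal/mol in toluene. SMD raises the barrier by 1.2 kcal/mol in acetonitrile and raises it by 0.9 kcal/mol in toluene. For each solvent the two continuum models, the conductor-like one and SMD, give barriers within 0.5 kcal/mol of each other. By charge is meant the IAO charge. The labelled atoms are C5, C9, C2 and C8, the ring carbons of the reactant as drawn: at them C9-C5 breaks, C9-C2 rises to a double bond, C8-C5 rises to a double bond, and C2-C8 drops to a single bond. The labelled atoms bear about as much charge, whatever its sign, at the transition state as at the reactant end of the path. Of every 100 steps computed alike whose labelled atoms bear about as much charge, signs aside, at the transition state, acetonitrile in the conductor-like model lowers the barrier in 51, leaves it about the same in 33 and raises it in 16: this step is one of the 16 with the higher barrier; in SMD acetonitrile raises this step's barrier.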